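How high is the climb when this ring opens, and where along the way does the transition state sit?

Good question. Let us take it slowly and begin with the drawing, since a lot can be read from it with no computer at all. Here is the step: `N#C[C:8]1(C#N)[CH2:9][N:5]1c1c(F)c(F)c(F)c(F)c1F>>N#C[C-:8](C#N)[N+:5](c1c(F)c(F)c(F)c(F)c1F)=[CH2:9]`.

Read the left side to begin with. The closed molecule holds a three-membered ring. Its members are N5, C8 and C9. Two cyano groups sit on C8, and that carbon carries no hydrogen. C9 is a plain methylene end with two hydrogens. N5 carries a pentafluorophenyl group, with a fluorine on each of the five free positions of that ring.

Now read the right side. The cyano groups are still on C8, and the aryl group is still on N5. The three labelled atoms now form an open chain that runs C8, N5, C9. C8 bears a formal negative charge and N5 a formal positive one. So the drawing tells you what has to happen: C8-C9 breaks, and N5-C9 rises to a double bond. C9 gives up its link to C8 and keeps its link to N5. The other bonds are drawn as they were.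

As drawn, from left to right, this step is a ring opening of an aziridine to an azomethine ylide.

Before any numbers, try what a forecaster would do with the structures alone. The forecaster pictured the stretching of the ring bond and the turning of the two ring carbons as one single motion, so it expected the path to run in one stage. The forecaster reasoned that the two cyano groups would take up negative charge on C8 and pull the barrier down. The forecaster thought that the pentafluorophenyl group would drain the lone pair of N5 and leave that end reluctant to donate. It expected the charge-separated open form to stay above the closed ring. The transition state should then be late, with the structure at the top resembling the open form. The barrier would be set by the balance of these three influences.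

Now to the calculation, and two conventions come into play from here on. Unless something else is named, an energy here is an electronic energy at B3LYP-D3(BJ)/def2-SVP in the gas phase, and a barrier is counted from the minimum at the reactant end of the path. By bond order is meant the Wiberg bond order in the IAO basis, by charge the IAO charge.

The bond to keep your eye on is C8-C9, the ring bond that has to go. Take a point on the ascent and read off its length and bond order. At 24% of the stretch of the path in which the bonds change the electronic energy at B3LYP-D3(BJ)/def2-SVP in the gas phase is 17.8 kcal/mol above the minimum at the reactant end of the path, with C8-C9 at 1.74 Å (bond order 0.80). Keep those two values in mind, because you will want them again shortly.

Next comes the top of the barrier. Where on this stretch does the transition state lie? The transition state comes at 68% of the stretch of the path in which the bonds change. The blind forecast that the transition state would be late holds: judged by how far the bond changes have come, the transition state is late.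

How high is that top? The climb comes out as a barrier of 29.2 kcal/mol in electronic energy above the minimum at the reactant end of the path at B3LYP-D3(BJ)/def2-SVP in the gas phase. Beside it stands a barrier of 38.5 kcal/mol in electronic energy above the minimum at the reactant end of the path at ωB97M-V/def2-TZVP//B3LYP-D3(BJ)/def2-SVP in the gas phase. Regarding the height, the blind forecast of 24.0 kcal/mol for the barrier in electronic energy above the minimum at the reactant end of the path at B3LYP-D3(BJ)/def2-SVP in the gas phase was 5.2 kcal/mol too low. One more matter is the shape of the path: the blind forecast that the path would run in one stage holds: along the path the bonds change in one stage.

Now cross to the other side of the transition state and look at the same ring bond once more. Set its values next to the ones you kept in mind. At 99% of the stretch of the path in which the bonds change the electronic energy at B3LYP-D3(BJ)/def2-SVP in the gas phase is 26.0 kcal/mol above the minimum at the reactant end of the path, with C8-C9 at 2.21 Å (bond order 0.29). The point at 99% of that stretch is not the path's end: its energy stands 23.7 kcal/mol above the minimum at the product end of the path. The step has a reaction energy in electronic energy between the minima at the two ends of the path at B3LYP-D3(BJ)/def2-SVP in the gas phase that comes to 2.3 kcal/mol. On the same geometries the more reliable ωB97M-V/def2-TZVP gives this step a reaction energy of +10.7 kcal/mol.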